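The forecaster could see the structures of the two molecules, the bonds that change, the level and the medium, and it could see no number of the calculation. The step as drawn is `Cl[C:9]#[N+:6][O-:5].COc1ccc(C[C:3]#[CH:7])cc1>>COc1ccc(C[c:3]2[o:5][n:6][c:9](Cl)[cH:7]2)cc1`. As drawn, from left to right, this step is a 1,3-dipolar cycloaddition of a nitrile oxide to an alkyne. Partner A is `[O-:5][N+:6]#[C:9]Cl`, which bears O5, N6 and C9, and partner B is `[CH:7]#[C:3]Cc1ccc(OC)cc1`, which bears C3 and C7. In partner A, chlorine sits on C9, C9 is triply bonded to N6, and N6 carries O5, with a formal positive charge on N6 and a formal negative charge on O5. In partner B, C3 and C7 are joined by a triple bond. C7 is the terminal carbon and bears hydrogen, while C3 bears a methylene group leading to a benzene ring with a para methoxy group. Two bonds form, C9-C7 and O5-C3. The product holds a five-membered ring with one oxygen, one nitrogen and three carbons.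

From these structures the forecaster reasoned that the chlorine on C9 would make the dipole more electrophilic. The forecaster reasoned that the benzyl group on C3 would do little to the alkyne. The forecaster argued that the forming ring would have to bend the linear triple bond and that the dipole would have to bend at nitrogen. The forecaster inferred its value for the barrier above the complex of the two partners from these effects. The forecaster reasoned that an exothermic step should have an early transition state with both forming bonds long. The forecaster expected O5-C3 to stand longer than C9-C7 at that point, since bonding at oxygen should trail.

The optimised saddle point has a single imaginary frequency of 373i cm-1, and the path has a single stage. Within that mode, C9-C7 makes up 72% of the stretching of the two forming bonds in the imaginary mode, and O5-C3 makes up 28% of the stretching of the two forming bonds in the imaginary mode. Of the two new contacts, the geometry shows C9-C7 measuring 2.28 Å at the transition state. The forecast of 2.20 Å for C9-C7 is 0.08 Å shorter than the calculated value and counts as a hit. On the oxygen side, the structure has O5-C3 measuring 2.50 Å. The forecast of 2.42 Å for O5-C3 is 0.08 Å shorter than the calculated value and counts as a hit. The closed ring then has C9-C7 measuring 1.43 Å at the product end of the path and O5-C3 measuring 1.35 Å.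

Charges are IAO charges and bond orders are Wiberg bond orders in the IAO basis, at B3LYP-D3(BJ)/def2-SVP. How far have the forming bonds come at the saddle point? The two stand at a C9-C7 bond order of 0.22 at the transition state and an O5-C3 bond order of 0.14. The bonds already present in the partners stand at an N6-O5 bond order of 1.42, a C9-N6 bond order of 2.09 and a C7-C3 bond order of 2.65. Measured along the way to the product, C9-C7 has covered 18% of the way to its product bond order, and O5-C3 has covered 12% of the way to its product bond order. The two forming bonds have made 15% of their change in bond order on average. The blind forecast that the transition state would be early holds: the transition state is early.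

Charge moves between the partners as well: partner B has given up 0.04 e of charge at the transition state, and partner A has taken up 0.04 e of charge at the transition state. The frontier orbitals of the partners come next. Partner A has the HOMO of partner A at -7.2 eV at B3LYP-D3(BJ)/def2-SVP and the LUMO of partner A at -0.4 eV at B3LYP-D3(BJ)/def2-SVP. Partner B has the HOMO of partner B at -6.0 eV at B3LYP-D3(BJ)/def2-SVP and the LUMO of partner B at -0.3 eV at B3LYP-D3(BJ)/def2-SVP. The gap from the HOMO of partner B to the LUMO of partner A at B3LYP-D3(BJ)/def2-SVP, 5.6 eV, is smaller than the gap from the HOMO of partner A to the LUMO of partner B at B3LYP-D3(BJ)/def2-SVP, 6.9 eV.

The energetics remain. Energies are given in electronic energy at ωB97M-V/def2-TZVP//B3LYP-D3(BJ)/def2-SVP in the gas phase, unless something else is named, and a barrier is counted from the complex of the two partners. Over the whole step the calculation gives a reaction energy of -91.6 kcal/mol in electronic energy between the minima at the two ends of the path at ωB97M-V/def2-TZVP//B3LYP-D3(BJ)/def2-SVP in the gas phase. For the division of the climb into distortion and interaction, the 11.9 kcal/mol of electronic energy to distort partner A, the 3.9 kcal/mol of electronic energy to distort partner B and the electronic interaction energy of -10.5 kcal/mol between them add up to the barrier of 5.3 kcal/mol in electronic energy above the separated molecules at B3LYP-D3(BJ)/def2-SVP in the gas phase. The climb of the step itself comes out as a barrier in electronic energy above the complex of the two partners at ωB97M-V/def2-TZVP//B3LYP-D3(BJ)/def2-SVP in the gas phase that comes to 16.4 kcal/mol. The blind forecast of 13.0 kcal/mol for the barrier in electronic energy above the complex of the two partners at ωB97M-V/def2-TZVP//B3LYP-D3(BJ)/def2-SVP in the gas phase lies 3.4 kcal/mol under the calculated value.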